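`N#C/[CH:8]=[CH:7]\[CH:2]=[CH2:6].CN(C)C(=O)[C:5]#[CH:4]`

A cyano group sits on C8 and a dimethylamide group on C5 in the reaction as drawn: `N#C/[CH:8]=[CH:7]\[CH:2]=[CH2:6].CN(C)C(=O)[C:5]#[CH:4]>>CN(C)C(=O)[C:5]1=[CH:4][C@H:8](C#N)[CH:7]=[CH:2][CH2:6]1`. Next to these, C6 is a methylene end and C4 carries only hydrogen. The bonds C6-C5 and C8-C4 form. C2-C7 rises to a double bond, while C6-C2 and C7-C8 each drop to a single bond and C4-C5 drops from a triple to a double bond. The product `CN(C)C(=O)C1=C[C@H](C#N)C=CC1` holds a six-membered ring.

As drawn, from left to right, this step is a Diels-Alder reaction with an alkyne as the dienophile.

Turning an acyl group about its bond to the alkyne carbon can give more than one saddle point, and only one of them is given here, so its barrier is not shown to be the lowest; a check of eight reactions of amide, aldehyde, trifluoromethyl ketone and diester alkynes (b3lyp-d3bj with def2-svp, up to five starts each) found two to four, the two lowest about the same in height on six, close on two.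

How high should the barrier be, and how much energy should the step release? The forecaster reasoned that the cyano group and the amide would each lower the frontier orbitals of their own partner, and that neither electron demand would be strongly favoured. An alkyne should be somewhat less reactive than an alkene, and a tertiary amide should be a weaker activator than an ester or a ketone. All of this was expected to keep the barrier up. The forecaster reasoned that two pi bonds would be traded for two sigma bonds, and that the ring alkene beside the amide would stabilise the product. The reaction should therefore release energy.

What is the height of the saddle point? From here on, unless the sentence names something else, read every energy as electronic energy at ωB97M-V/def2-TZVP on geometries from B3LYP-D3(BJ)/def2-SVP in the gas phase and every barrier as measured from the separated molecules. The calculation gives a 21.4 kcal/mol barrier above the separated molecules, in electronic energy at ωB97M-V/def2-TZVP//B3LYP-D3(BJ)/def2-SVP in the gas phase. The blind forecast of 26.0 kcal/mol for the barrier in electronic energy above the separated molecules at ωB97M-V/def2-TZVP//B3LYP-D3(BJ)/def2-SVP in the gas phase proved 4.6 kcal/mol too high.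

What does the kind of energy do to that figure? Zero-point energy leads to a 22.5 kcal/mol barrier above the separated molecules, in electronic energy with zero-point energy at ωB97M-V/def2-TZVP//B3LYP-D3(BJ)/def2-SVP in the gas phase. Enthalpy brings a 21.9 kcal/mol barrier above the separated molecules, in enthalpy at ωB97M-V/def2-TZVP//B3LYP-D3(BJ)/def2-SVP in the gas phase. Free energy brings a 35.7 kcal/mol barrier above the separated molecules, in free energy (harmonic, 1 atm) at ωB97M-V/def2-TZVP//B3LYP-D3(BJ)/def2-SVP in the gas phase.

The treatment of low modes after Grimme places the entropy of each vibration between that of a harmonic oscillator and that of a free rotor, closer to the rotor the softer the vibration, and it keeps zero-point energy and enthalpy harmonic. This treatment arrives at a 36.5 kcal/mol barrier above the separated molecules, in free energy (low modes after Grimme, 1 atm) at ωB97M-V/def2-TZVP//B3LYP-D3(BJ)/def2-SVP in the gas phase. Moving the standard state brings a 33.8 kcal/mol barrier above the separated molecules, in free energy (harmonic, 1 M) at ωB97M-V/def2-TZVP//B3LYP-D3(BJ)/def2-SVP in the gas phase. The low-mode treatment on that same standard state comes to a 34.6 kcal/mol barrier above the separated molecules, in free energy (low modes after Grimme, 1 M) at ωB97M-V/def2-TZVP//B3LYP-D3(BJ)/def2-SVP in the gas phase.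

What does the level of theory do, on unchanged geometries? With the saddle point and the minima on both sides kept as optimised at B3LYP-D3(BJ)/def2-SVP, the barrier in electronic energy above the separated molecules in the gas phase comes to 16.2 kcal/mol at B3LYP-D3(BJ)/def2-SVP, 26.2 kcal/mol at B3LYP/6-31G(d), 20.0 kcal/mol at M06-2X/6-311+G(d,p), 23.1 kcal/mol at ωB97X-D/def2-TZVP and 21.4 kcal/mol at ωB97M-V/def2-TZVP. As a shift, with B3LYP-D3(BJ)/def2-SVP as the reference, B3LYP/6-31G(d)//B3LYP-D3(BJ)/def2-SVP gives a barrier, counted from the separated molecules, that is 10.0 kcal/mol higher, in electronic energy in the gas phase. Next, with B3LYP-D3(BJ)/def2-SVP as the reference, M06-2X/6-311+G(d,p)//B3LYP-D3(BJ)/def2-SVP gives a barrier, counted from the separated molecules, that is 3.8 kcal/mol higher, in electronic energy in the gas phase. Last, with B3LYP-D3(BJ)/def2-SVP as the reference, ωB97X-D/def2-TZVP//B3LYP-D3(BJ)/def2-SVP gives a barrier, counted from the separated molecules, that is 6.9 kcal/mol higher, in electronic energy in the gas phase.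

What does a surrounding continuum do? Going from the gas phase to a conductor-like polarizable continuum model of acetonitrile at B3LYP-D3(BJ)/def2-SVP, in electronic energy, raises the barrier, counted from the separated molecules, by 1.8 kcal/mol. Then, going from the gas phase to the SMD (solvation model based on density) continuum model of acetonitrile at B3LYP-D3(BJ)/def2-SVP, in electronic energy, raises the barrier, counted from the separated molecules, by 1.3 kcal/mol. Next, going from the gas phase to a conductor-like polarizable continuum model of toluene at B3LYP-D3(BJ)/def2-SVP, in electronic energy, moves the barrier, counted from the separated molecules, by 0.9 kcal/mol: the two values count as about the same. Also, going from the gas phase to the SMD (solvation model based on density) continuum model of toluene at B3LYP-D3(BJ)/def2-SVP, in electronic energy, moves the barrier, counted from the separated molecules, by 0.9 kcal/mol: the two values count as about the same.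

Where does the step lead? The path ends with a reaction energy that comes to -57.2 kcal/mol between the minima at the two ends of the path, in electronic energy at ωB97M-V/def2-TZVP//B3LYP-D3(BJ)/def2-SVP in the gas phase. The geometry level has a reaction energy that comes to -55.6 kcal/mol between the minima at the two ends of the path, in electronic energy at B3LYP-D3(BJ)/def2-SVP in the gas phase. The separated species show a reaction energy that comes to -60.9 kcal/mol between the separate, relaxed molecules of the two sides, in electronic energy at ωB97M-V/def2-TZVP//B3LYP-D3(BJ)/def2-SVP in the gas phase. The blind forecast of -42.0 kcal/mol for the reaction energy in electronic energy between the separate, relaxed molecules of the two sides at ωB97M-V/def2-TZVP//B3LYP-D3(BJ)/def2-SVP in the gas phase proved 18.9 kcal/mol too high.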